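A: Looking at `c1(C([c:9]2[cH:6][c:7](ccc2)OC)=O)ccc2-c1conc2-c1ccc(cc1)OCC(=O)O.[CH3:5]>>c1c(OCC(=O)O)ccc(-c2nocc3c(ccc-32)C(=O)[C:9]2[C@H:6]([CH3:5])[C:7](OC)=CC=C2)c1`, the forecaster thought of a methyl radical attacking ring carbon C6 at the cost of the ring's aromatic character.

B: What happens here is an addition of a small carbon radical to a carbon of a six-membered aromatic ring.

B: What sits beside C6?

A: C9 carries the ketone carbonyl and C7 carries the methoxy group. In the product C6 bears C5, and C9-C6 and C7-C6 each drop to a single bond. The forecaster reasoned that the unpaired spin would lie mainly on C7, C9 and the ring carbon para to C6.

B: What would that do to the barrier?

A: The forecaster argued that spin on C9 could spread onto the ketone and into the fused heteroaromatic rings, but was mistaken about those rings, which are only cross-conjugated with C9. It reasoned that the oxygen lone pair at C7 would add some further help. Part of that help should be felt at the saddle point, and that should bring the barrier under the one for attack on unsubstituted benzene.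

B: Anything against that?

A: The forecaster thought the ketone would be twisted out of full conjugation with the ring, which would limit its benefit. The forecaster judged the methyl radical nearly neutral in polarity, so the ketone should help only a little.

B: And the new bond?

A: The forecaster reasoned that the ring's aromatic character must be given up, so the transition state should come early and C6-C5 should remain long, but that inference is mistaken, as losing aromaticity by itself favours a later transition state.

B: On what footing do the energies stand?

A: Counting starts at the separated molecules, in gas-phase electronic energy. The neural network potential OrbMol v2 gave both geometries and energies.

B: What does the step give overall?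

A: It comes with a reaction energy of -17.8 kcal/mol between the isolated, relaxed molecules of the two sides.

B: And the climb to the transition state?

A: The computation shows an 8.3 kcal/mol barrier. The blind forecast of 7.0 kcal/mol for the barrier turned out 1.3 kcal/mol too low. The path began from a single initial conformer.

B: Now the ring bonds at C6.

A: The optimised structures have C9-C6 at 1.40 Å in the path's first minimum, then C9-C6 measuring 1.42 Å in the transition state and C9-C6 measuring 1.50 Å in the path's last minimum. Alongside stand C7-C6 measuring 1.39 Å at the path's start, then C7-C6 measuring 1.41 Å at the saddle point and C7-C6 measuring 1.50 Å at the path's end.

B: And C6-C5?

A: The calculation records C6-C5 measuring 1.55 Å in the path's last minimum and C6-C5 measuring 2.23 Å in the transition state. The forecast of 2.30 Å for C6-C5 was 0.07 Å too long. The potential mimics ωB97M-V/def2-TZVPD. To match DFT on like steps, the energy of the separated reactants was raised by four tenths of a kcal/mol.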